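Notes to self on `[CH:6]#[N+:9][O-:8].CO[C:5]1=[CH:4]C(=O)CCC1>>CO[C@@:5]12CCCC(=O)[C@@H:4]1[CH:6]=[N:9][O:8]2`. Start with what sits where. In `CO[C:5]1=[CH:4]C(=O)CCC1` the alkene carbon C5 carries the methoxy group and a ring methylene. Its neighbour C4 carries one hydrogen and sits next to the ketone carbon. In `[CH:6]#[N+:9][O-:8]` C6 bears a hydrogen, N9 is formally positive and O8 formally negative. C6-C4 forms and O8-C5 forms, so a five-membered ring closes onto the six-membered one. C5 ends up bonded to two oxygens. In the drawn product C4-C5 drops to a single bond and C6-N9 drops from a triple to a double bond.

The forecaster reasoned that the small linear dipole should add easily to a plain alkene. It reasoned that the conjugation between methoxy group, alkene and ketone would be given up on the way to the saddle point. The substituted C5 end was expected to add distortion cost, so the forecaster expected a climb somewhat above the simplest case. For the reaction energy the forecaster argued that trading two pi bonds for two sigma bonds should release much energy. It thought that the lost conjugation and the new quaternary carbon would take back part of that.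

Convention before any energy: unless something else is named, an energy here is an electronic energy at ωB97M-V/def2-TZVP on geometries from B3LYP-D3(BJ)/def2-SVP in the gas phase, and a barrier is counted from the separated molecules. For this saddle point the calculation gives a barrier of 14.3 kcal/mol in electronic energy above the separated molecules at ωB97M-V/def2-TZVP//B3LYP-D3(BJ)/def2-SVP in the gas phase. On the barrier, the blind forecast of 15.0 kcal/mol for the barrier in electronic energy above the separated molecules at ωB97M-V/def2-TZVP//B3LYP-D3(BJ)/def2-SVP in the gas phase lies 0.7 kcal/mol over the calculated value and counts as a hit. The product side comes out as a -44.4 kcal/mol reaction energy in electronic energy between the separate, relaxed molecules of the two sides at ωB97M-V/def2-TZVP//B3LYP-D3(BJ)/def2-SVP in the gas phase. The blind forecast of -33.0 kcal/mol for the reaction energy in electronic energy between the separate, relaxed molecules of the two sides at ωB97M-V/def2-TZVP//B3LYP-D3(BJ)/def2-SVP in the gas phase lies 11.4 kcal/mol over the calculated value.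

Now the kinds of energy. With zero-point energy, going from electronic energy to electronic energy with zero-point energy at B3LYP-D3(BJ)/def2-SVP in the gas phase moves the barrier, counted from the separated molecules, by 0.9 kcal/mol, which counts as about the same. For enthalpy, going from electronic energy to enthalpy at B3LYP-D3(BJ)/def2-SVP in the gas phase moves the barrier, counted from the separated molecules, by 0.1 kcal/mol, which counts as about the same. Then free energy: going from electronic energy to free energy (harmonic, 1 atm) at B3LYP-D3(BJ)/def2-SVP in the gas phase raises the barrier, counted from the separated molecules, by 12.1 kcal/mol. Reminder on the low modes after Grimme: each vibration's entropy is placed between the harmonic oscillator's and a free rotor's, the softer the vibration the closer to the rotor, while zero-point energy and enthalpy stay harmonic. With that treatment I get a barrier of 26.6 kcal/mol in free energy (low modes after Grimme, 1 atm) above the separated molecules at ωB97M-V/def2-TZVP//B3LYP-D3(BJ)/def2-SVP in the gas phase. Changing the standard state leaves a barrier of 24.8 kcal/mol in free energy (low modes after Grimme, 1 M) above the separated molecules at ωB97M-V/def2-TZVP//B3LYP-D3(BJ)/def2-SVP in the gas phase.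

Next, other levels on the same geometries: with the saddle point and the minima on both sides kept as optimised at B3LYP-D3(BJ)/def2-SVP, the barrier in electronic energy above the separated molecules in the gas phase comes to 9.9 kcal/mol at B3LYP-D3(BJ)/def2-SVP, 10.5 kcal/mol at PBE0-D3(BJ)/def2-SVP, 14.3 kcal/mol at ωB97X-D/6-311+G(d,p), 16.4 kcal/mol at ωB97X-D/def2-TZVP and 14.3 kcal/mol at ωB97M-V/def2-TZVP. Solvent models come at the end of these notes. For toluene, going from the gas phase to the SMD (solvation model based on density) continuum model of toluene at B3LYP-D3(BJ)/def2-SVP, in electronic energy, raises the barrier, counted from the separated molecules, by 1.9 kcal/mol. For acetonitrile, going from the gas phase to the SMD (solvation model based on density) continuum model of acetonitrile at B3LYP-D3(BJ)/def2-SVP, in electronic energy, raises the barrier, counted from the separated molecules, by 2.3 kcal/mol.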